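`COC(=O)[N-:9]/[N+:2](C)=[N:5]/C.CC(=O)O[CH:8]=[CH2:4]`

Notes to self, structures before anything else. The three-nitrogen chain carries a methoxycarbonyl group on N9, which bears the formal negative charge, a methyl group on the central N2, which bears the formal positive charge, and a second methyl group on N5 at the other end. The alkene has an acetoxy group on C8, and C4 is its methylene end. Drawn out, the step is `COC(=O)[N-:9]/[N+:2](C)=[N:5]/C.CC(=O)O[CH:8]=[CH2:4]>>COC(=O)[N:9]1[N:2](C)[N:5](C)[C@H:8](OC(C)=O)[CH2:4]1`.

The step drawn here, read from left to right, is a 1,3-dipolar cycloaddition of an azimine to an alkene.

Reading the two sides against each other: N5-C8 forms and N9-C4 forms, two new bonds. N5-N2 drops to a single bond, and C8-C4 drops to a single bond. The product is a five-membered ring of N9, N2, N5, C8 and C4, with the acetoxy group on C8 next to N5, the methylene carbon C4 bound to N9, and the methoxycarbonyl group still on N9.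

The saddle point between these two sides has the endo shape. It and the minima on both sides were optimised at B3LYP-D3(BJ)/def2-SVP in gas phase; every other level in these notes is a single point on those geometries. Open questions: what does each other level do to the barrier? How high is the barrier at each level? And how large is the reaction energy at each?

Unless something else is named, an energy here is an electronic energy at B3LYP-D3(BJ)/def2-SVP in the gas phase, and a barrier is counted from the separated molecules.

Shifts get written down before the barriers. The level that keeps the basis set of the geometry's level goes at the head: going from B3LYP-D3(BJ)/def2-SVP to B3LYP/def2-SVP//B3LYP-D3(BJ)/def2-SVP, in electronic energy in the gas phase, raises the barrier, counted from the separated molecules, by 9.9 kcal/mol. Now the basis set changes: going from B3LYP-D3(BJ)/def2-SVP to B3LYP/6-31G(d)//B3LYP-D3(BJ)/def2-SVP, in electronic energy in the gas phase, raises the barrier, counted from the separated molecules, by 10.7 kcal/mol (this shift includes the effect of dropping the dispersion correction). Last comes another functional with another basis set: going from B3LYP-D3(BJ)/def2-SVP to ωB97X-D/6-311+G(d,p)//B3LYP-D3(BJ)/def2-SVP, in electronic energy in the gas phase, raises the barrier, counted from the separated molecules, by 7.6 kcal/mol.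

Now the barriers themselves, in the same order. For closing N5-C8 and N9-C4, the calculation gives a 5.9 kcal/mol barrier in electronic energy above the separated molecules at B3LYP-D3(BJ)/def2-SVP in the gas phase. The same saddle point stands at a 15.7 kcal/mol barrier in electronic energy above the separated molecules at B3LYP/def2-SVP//B3LYP-D3(BJ)/def2-SVP in the gas phase. Then comes a 16.6 kcal/mol barrier in electronic energy above the separated molecules at B3LYP/6-31G(d)//B3LYP-D3(BJ)/def2-SVP in the gas phase. Closing the series is a 13.5 kcal/mol barrier in electronic energy above the separated molecules at ωB97X-D/6-311+G(d,p)//B3LYP-D3(BJ)/def2-SVP in the gas phase.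

Now the ring product against the two starting molecules. Here the calculation has a -47.7 kcal/mol reaction energy in electronic energy between the separate, relaxed molecules of the two sides at B3LYP-D3(BJ)/def2-SVP in the gas phase. The next entry is a -39.4 kcal/mol reaction energy in electronic energy between the separate, relaxed molecules of the two sides at B3LYP/def2-SVP//B3LYP-D3(BJ)/def2-SVP in the gas phase. Then comes a -38.0 kcal/mol reaction energy in electronic energy between the separate, relaxed molecules of the two sides at B3LYP/6-31G(d)//B3LYP-D3(BJ)/def2-SVP in the gas phase. The series ends with a -49.8 kcal/mol reaction energy in electronic energy between the separate, relaxed molecules of the two sides at ωB97X-D/6-311+G(d,p)//B3LYP-D3(BJ)/def2-SVP in the gas phase.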